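`Br[C:3]#[N+:4][O-:9].O=C1C=CC(=O)[CH:5]=[C:2]1Cl>>O=C1C=CC(=O)[C@H:5]2[O:9][N:4]=[C:3](Br)[C@@:2]12Cl`

`Br[C:3]#[N+:4][O-:9].CC(=O)[C:2]1=[CH:5]C(=O)C=CC1=O>>CC(=O)[C@@:2]12C(=O)C=CC(=O)[C@@H:5]1[O:9][N:4]=[C:3]2Br`

Taken from left to right as drawn, the one reaction is a 1,3-dipolar cycloaddition of a nitrile oxide to an alkene and so is the other.

The chloro member and the acetyl member start from the same left-hand molecule, bromonitrile oxide: bromine on C3, a triple bond from C3 to N4, and O9 on N4, with a formal plus charge on N4 and a formal minus charge on O9. The other molecule on the left is, in each member, a six-membered ring with two ketone carbonyls facing each other across the ring and two carbon-carbon double bonds. The double bond that reacts is C2-C5, with a hydrogen on C5.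

The right-hand side of each member is one molecule: a new five-membered ring of C2, C3, N4, O9 and C5, fused to the six-membered ring along C2-C5. Two bonds form, C3-C2 and O9-C5. No bond is gone altogether. C2-C5 drops to a single bond, C3-N4 is a double bond on the right, and the formal charges on N4 and O9 are gone.

The one group that changes stands on C2. The chloro member has a chlorine there; the acetyl member has an acetyl group, joined to the ring through its carbonyl carbon. On the left, C2 is one end of the reacting double bond. On the right, the group is still on C2, now a ring-fusion carbon bonded to C3, C5 and a ring carbonyl carbon. In both members, then, the changed group stands directly on an atom whose bonds change.

A difference of 1.0 kcal/mol or less is too close to call; above that, the lower reaction energy is the more negative or less positive one; the four numbers rest on the structures optimised at B3LYP-D3(BJ)/def2-SVP, on which the harmonic frequencies are computed at the same level; either member's reaction energy is a difference between the separate, relaxed molecules of the two sides: right-hand side less left-hand side; the four reaction energies are computed at B3LYP-D3(BJ)/def2-SVP for the gas phase; a molecule's zero-point-corrected energy takes in, beside the electronic energy, the energy that its harmonic vibrations keep at absolute zero.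

The reaction energies in electronic energy are -35.9 kcal/mol (the chloro member) and -39.4 kcal/mol (the acetyl member); the two differ by 3.5 kcal/mol, with the acetyl member the lower.

In the zero-point-corrected energy, -33.3 kcal/mol is computed as the reaction energy of the chloro member, -36.7 kcal/mol as that of the acetyl member: a difference of 3.4 kcal/mol, and the acetyl member lies lower.

The acetyl member's reaction energy less the chloro member's equals the energy of an exchange on paper, in which the acetyl member's reaction runs forwards and the chloro member's backwards.

The step from electronic energy to the zero-point-corrected energy changes the reaction energy of the chloro member by +2.6 kcal/mol and that of the acetyl member by +2.7 kcal/mol; the difference between the two changes by 0.1 kcal/mol, from -3.5 kcal/mol to -3.4 kcal/mol.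

From 961 reactions of this class 865 pairs were formed and counted: the median sizes are 3.8 kcal/mol for the shift of a reaction energy and 0.3 kcal/mol for the change of a difference; in eight pairs out of ten the change stays at 0.6 kcal/mol or less; of 624 pairs with a lower member in electronic energy, that member is still the lower in the zero-point-corrected energy in 595, the other one in none, and the call is too close in 29; this pair is part of that count.

Given a further pair from this class, the difference in electronic energy serves as the estimate in the zero-point-corrected energy, to within 0.6 kcal/mol eight times out of ten; the ranking is kept in 595 of 624 ranked pairs; single reaction energies are shifted at least twice as much, 3.8 kcal/mol against 0.3 kcal/mol in the median; agreement between the two settings is counted; the accuracy of the harmonic treatment is a separate matter.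

Carried over unchanged, this pair's difference would be off by 0.1 kcal/mol, within the 0.6 kcal/mol allowed; the ranking is the same both times: the acetyl member lies lower in electronic energy and in the zero-point-corrected energy.

How often such an estimate holds was counted on some computed cases of the class; for further cases it may hold less often.

On the same geometries the more reliable ωB97M-V/def2-TZVP gives electronic reaction energies of -43.5 kcal/mol for the chloro member and -47.3 kcal/mol for the acetyl member.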